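B: How high is the barrier of this one step?

A: Structures come before energies. Here is the reaction as drawn, with labels on the reacting atoms: `c1c(/C=C/c2sccc2)cc([c:6](c1F)[O-:5])C.c1cc(F)ccc1[CH2:3][Br:8]>>C(=C\c1sccc1)/c1cc([c:6](c(F)c1)[O:5][CH2:3]c1ccc(cc1)F)C.[Br-:8]`

The change drawn is a displacement of halide from an alkyl halide by an aryloxide.

B: Which bonds have to change?

A: O5-C3 forms and C3-Br8 breaks. On the left, O5 carries the negative charge and is bonded to the ring carbon C6. On the right, O5 is neutral and bonded to both C6 and C3, and bromine stands alone as bromide.

B: What sits around the reacting atoms?

A: The two ring carbons next to C6 carry a methyl group and a fluorine. The ring position opposite C6 bears a carbon-carbon double bond that links to a thiophene ring. C3 is a methylene group joined to a second benzene ring, which has a fluorine opposite that methylene.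

B: How long are the two reacting bonds at the transition state, set beside the reactant and the product?

A: The fluorobenzyl bromide shows C3-Br8 at 1.98 Å at the reactant end. Between the reacting atoms there are O5-C3 at 2.08 Å and C3-Br8 at 2.51 Å in the transition state. The new bond shows an O5-C3 separation of 1.45 Å at the path's product end.

B: Do the three reacting atoms stand in a line at the transition state?

A: The computed structure shows an angle O5-C3-Br8 of 164° at the transition state.

B: Lengths are one view of the bonds. Is there a second one, and does the ring bond at O5 take part?

A: Here, bond orders (Wiberg) and charges come from GFN2-xTB. The saddle point has O5-C3 with a bond order of 0.27 at the saddle and C3-Br8 with a bond order of 0.46. Beside them stands C6-O5 with a bond order of 1.34.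

B: Which partner gives electrons?

A: The substrate has given up charge at the saddle point, and the fluorobenzyl bromide has taken up charge at the saddle point.

B: Now my opening question. How high is it?

A: The origin of the coordinates and energies is the neural network potential OrbMol v2. Throughout, values are gas-phase electronic energy, measured from the complex of the two partners, except where stated. For this step the calculation finds a barrier that comes to 14.6 kcal/mol. The path was traced from one starting conformer. The potential imitates ωB97M-V in def2-TZVPD.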